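Path 1 and path 2 begin from the same two molecules, the three-atom molecule `[CH:9]#[N+:1][CH2-:7]` and the alkene `CO[C:8](C)=[CH2:6]`, and differ in which end meets which. In the three-atom molecule N1 stands between two carbons: C9, which bears one hydrogen, and C7, a methylene end. In the alkene the double bond joins C8, which bears the methoxy and methyl groups, to C6, a terminal methylene. Each new bond runs from an end of the three-atom molecule to an end of the alkene, and there are two ways to pair them.

On path 2, C9-C8 and C7-C6 form, as in `[CH:9]#[N+:1][CH2-:7].CO[C:8](C)=[CH2:6]>>CO[C@@:8]1(C)[CH:9]=[N:1][CH2:7][CH2:6]1`. On path 1, C9-C6 and C7-C8 form, as in `[CH:9]#[N+:1][CH2-:7].CO[C:8](C)=[CH2:6]>>CO[C@@:8]1(C)[CH2:7][N:1]=[CH:9][CH2:6]1`. On both paths the double bond of the alkene drops to a single bond, and the C9-N1 triple bond drops to a double bond. The two products, `CO[C@@]1(C)C=NCC1` and `CO[C@]1(C)CC=NC1`, are isomers, each with a five-membered ring that holds one nitrogen and one carbon-nitrogen double bond. In the product of path 2 the carbon with the methoxy group is bonded directly to the carbon of that double bond; in the product of path 1 a methylene stands on each side of it.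

Three questions are open. How far have the two new bonds come at each transition state? How high is each barrier above the shared starting point? And what sets the two transition states apart at the reacting atoms?

By bond order is meant the Wiberg bond order in the IAO basis, by charge the IAO charge, at B3LYP-D3(BJ)/def2-SVP. What follows is electronic energy at ωB97M-V/def2-TZVP on geometries from B3LYP-D3(BJ)/def2-SVP in the gas phase wherever nothing else is named, with each barrier counted from the separated molecules.

Starting with path 2, C9-C8 at the transition state of path 2, 2.45 Å, is longer than C7-C6, 2.37 Å, and C7-C6 and C9-C8 are about equally far along at the transition state of path 2. Turning to path 1, C9-C6 at the transition state of path 1, 2.37 Å, and C7-C8, 2.39 Å, are about the same, and C9-C6 and C7-C8 are about equally far along at the transition state of path 1. As for the place of the saddle points along the two paths, the transition state is early in both paths.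

Both paths share one zero, the separated pair of molecules, and each has its own barrier above it. In the calculation, going from path 2 to path 1 raises the barrier in electronic energy above the separated molecules at ωB97M-V/def2-TZVP//B3LYP-D3(BJ)/def2-SVP in the gas phase by 1.9 kcal/mol, from 13.6 kcal/mol to 15.5 kcal/mol. Path 2 is favoured over path 1, of the paths computed. A second pair of barriers stands beside these: the barrier in electronic energy above the separated molecules at B3LYP-D3(BJ)/def2-SVP in the gas phase on path 1, 12.3 kcal/mol, is higher than that on path 2, 10.7 kcal/mol.

How do the two products compare? The computed values are plain: the reaction energy in electronic energy between the separate, relaxed molecules of the two sides at ωB97M-V/def2-TZVP//B3LYP-D3(BJ)/def2-SVP in the gas phase on path 2, -69.5 kcal/mol, and that on path 1, -70.4 kcal/mol, are about the same.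

That leaves the reacting atoms at the two saddle points. On the alkene, path 2 shows a charge of 0.22 e on C8 at the transition state of path 2 and a charge of -0.40 e on C6. Path 1 shows a charge of 0.18 e on C8 at the transition state of path 1 and a charge of -0.36 e on C6. For the methylene end of the three-atom molecule, the charge on C7 at the transition state of path 2, -0.20 e, is more positive than that at the transition state of path 1, -0.24 e. For its other carbon, the charge on C9 at the transition state of path 1, -0.11 e, is more positive than that at the transition state of path 2, -0.15 e. Does the charge on C9 at the transition state go along with the barrier here?

In this pair the lower barrier in electronic energy above the separated molecules at ωB97M-V/def2-TZVP//B3LYP-D3(BJ)/def2-SVP in the gas phase goes with the more negative charge on C9 at the transition state.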